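The reaction as drawn is `Fc1ccc([N:8]=[N+:9]=[N-:2])cc1.COCC[C:6]#[CH:7]>>COCC[c:6]1[n:8](-c2ccc(F)cc2)[n:9][n:2][cH:7]1`. The azide nitrogen N8 carries a para-fluorophenyl ring, N9 stands in the middle of the azide and N2 is its terminal nitrogen. On the alkyne, C6 carries a methoxyethyl chain and C7 carries a hydrogen. As drawn, from left to right, this step is a 1,3-dipolar cycloaddition of an azide to an alkyne. The bonds N8-C6 and N2-C7 form, so the aryl ring and the chain come to sit on neighbouring ring atoms of the product.

From the structures one would expect a strongly exothermic step, with new sigma bonds in place of pi bonds and an aromatic ring gained. The forecaster reasoned that the unactivated alkyne offered no polarization to lower the barrier. It thought that the para fluorine had a small effect. The two groups on neighbouring ring positions should add a small penalty in this orientation. Bending both partners should also cost energy. The forecaster concluded that the barrier would be on the high side.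

Energies are given in electronic energy at ωB97M-V/def2-TZVP//B3LYP-D3(BJ)/def2-SVP in the gas phase and a barrier is counted from the separated molecules, unless something else is named. The five reacting atoms N8, N9, N2, C7 and C6 form a ring at the saddle point. The calculation gives a barrier that comes to 19.6 kcal/mol above the separated molecules, in electronic energy at ωB97M-V/def2-TZVP//B3LYP-D3(BJ)/def2-SVP in the gas phase. The blind forecast of 26.0 kcal/mol for the barrier in electronic energy above the separated molecules at ωB97M-V/def2-TZVP//B3LYP-D3(BJ)/def2-SVP in the gas phase turned out 6.4 kcal/mol too high.

The reactant end of the path is a minimum of its own, the complex of the two partners. The saddle point has a barrier that comes to 24.6 kcal/mol above the complex of the two partners, in electronic energy at ωB97M-V/def2-TZVP//B3LYP-D3(BJ)/def2-SVP in the gas phase. The two starting points can also be set against each other directly: counted from the complex of the two partners the barrier in electronic energy at B3LYP-D3(BJ)/def2-SVP in the gas phase is 6.3 kcal/mol higher than counted from the separated molecules. The depth of the complex is no sharp number here: in a double-zeta basis close partners borrow each other's basis functions, and that lowers both the complex and the transition state by a few kcal/mol against the separated molecules.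

Now the level of theory. With the saddle point and the minima on both sides kept as optimised at B3LYP-D3(BJ)/def2-SVP, the barrier in electronic energy above the separated molecules in the gas phase comes to 13.7 kcal/mol at B3LYP-D3(BJ)/def2-SVP, 17.1 kcal/mol at B3LYP-D3(BJ)/def2-TZVP, 13.7 kcal/mol at PBE0-D3(BJ)/def2-SVP, 21.4 kcal/mol at ωB97X-D/def2-TZVP and 19.6 kcal/mol at ωB97M-V/def2-TZVP. With the basis set changed alone, from B3LYP-D3(BJ)/def2-SVP to B3LYP-D3(BJ)/def2-TZVP//B3LYP-D3(BJ)/def2-SVP the barrier, counted from the separated molecules, rises by 3.4 kcal/mol; both barriers are in electronic energy in the gas phase. With the functional changed alone, from B3LYP-D3(BJ)/def2-SVP to PBE0-D3(BJ)/def2-SVP//B3LYP-D3(BJ)/def2-SVP the barrier, counted from the separated molecules, moves by 0.0 kcal/mol: the two values count as about the same; both barriers are in electronic energy in the gas phase. With both changed, from B3LYP-D3(BJ)/def2-SVP to ωB97X-D/def2-TZVP//B3LYP-D3(BJ)/def2-SVP the barrier, counted from the separated molecules, rises by 7.7 kcal/mol; both barriers are in electronic energy in the gas phase.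

The step leads to the product `COCCc1cnnn1-c1ccc(F)cc1`. The path shows a -65.8 kcal/mol reaction energy between the minima at the two ends of the path, in electronic energy at ωB97M-V/def2-TZVP//B3LYP-D3(BJ)/def2-SVP in the gas phase. The step has a -63.7 kcal/mol reaction energy between the minima at the two ends of the path, in electronic energy at B3LYP-D3(BJ)/def2-SVP in the gas phase. The molecules show a -70.3 kcal/mol reaction energy between the separate, relaxed molecules of the two sides, in electronic energy at ωB97M-V/def2-TZVP//B3LYP-D3(BJ)/def2-SVP in the gas phase. The blind forecast of -62.0 kcal/mol for the reaction energy in electronic energy between the separate, relaxed molecules of the two sides at ωB97M-V/def2-TZVP//B3LYP-D3(BJ)/def2-SVP in the gas phase turned out 8.3 kcal/mol too high.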